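Question: in the step `C[C:4](=[CH2:1])[C-:9](c1cccc(F)c1)[N+:8](C)=[CH2:6]>>C[C:4]1=[C:9](c2cccc(F)c2)[N:8](C)[CH2:6][CH2:1]1`, which bonds change, how far have they come at the transition state, and how high is the barrier?

C9 carries the formal negative charge and the fluorophenyl group, and it links C4 to N8. C4 also carries a methyl group and the methylene end C1. N8 carries the formal positive charge, a second methyl group and the methylene end C6. The reacting termini, C1 and C6, therefore bear only hydrogens.

As drawn, from left to right, this step is a 1,5-electrocyclisation of a C-vinyl azomethine ylide.

The one new bond is C6-C1, which joins the two methylene ends. The product as drawn holds a five-membered ring. C4-C1 drops to a single bond, N8-C6 drops to a single bond, and C9-C4 rises to a double bond.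

How far has each of these bonds moved at the saddle point? Throughout, bond orders are Wiberg bond orders in the IAO basis and charges are IAO charges, at B3LYP-D3(BJ)/def2-SVP. The transition state has a single imaginary frequency of 395i cm-1. Its geometry shows C6-C1 at 2.47 Å at the transition state, and the ring closes with C6-C1 at 1.54 Å at the product end of the path. The calculation assigns a bond order of 0.38 for C6-C1 at the transition state. C6-C1 stands at 28% of its change in bond order. The three bonds of the conjugated chain show a bond order of 1.38 for C9-C4, a bond order of 1.33 for N8-C6 and a bond order of 1.48 for C4-C1.

What happens to the charge on the two termini on the way there? The reactant has a charge of -0.33 e on C6 at the reactant end of the path, and the saddle point has a charge of -0.24 e on C6 at the transition state. The other terminus shows a charge of -0.36 e on C1 at the reactant end of the path and a charge of -0.36 e on C1 at the transition state.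

Where on the path does this structure lie? This is an early transition state, and the path has a single stage.

How high is the climb? For the energies, what follows is electronic energy at ωB97M-V/def2-TZVP on geometries from B3LYP-D3(BJ)/def2-SVP in the gas phase, with each barrier counted from the minimum at the reactant end of the path, wherever nothing else is named. The calculation gives an 8.5 kcal/mol barrier in electronic energy above the minimum at the reactant end of the path at ωB97M-V/def2-TZVP//B3LYP-D3(BJ)/def2-SVP in the gas phase.

Where does the step end? The ring closure comes out with a reaction energy that comes to -52.2 kcal/mol in electronic energy between the minima at the two ends of the path at ωB97M-V/def2-TZVP//B3LYP-D3(BJ)/def2-SVP in the gas phase.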